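`CO[C:4](N)([C-:9]=[NH2+:5])[C:2](N)=O`

A methoxy group, an amino group and an amide carbon all sit on C4 in the left-hand structure of `CO[C:4](N)([C-:9]=[NH2+:5])[C:2](N)=O>>CO/[C:4](N)=[C:9](/[C:2](N)=O)[NH2:5]`.

This step is classed by the bonds that change in it: a carbon-carbon bond forms, a carbon-carbon bond breaks, a carbon-carbon single bond becomes a double bond and a carbon-nitrogen double bond becomes a single bond; the other members are steps that start from one molecule, taken from a public data set and computed anew, that share this pattern.

The class takes in which changing bonds share an atom and leaves out all else in a structure; in size the members go up to 10 non-hydrogen atoms.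

The starting molecule `CO[C:4](N)([C-:9]=[NH2+:5])[C:2](N)=O` is an open chain with no ring, built round C4, a carbon with four single bonds and no hydrogen. The amide carbon C2 holds its carbonyl oxygen, its own amino group and C4. C9, the remaining neighbour of C4, bears no hydrogen and a formal negative charge, and it is double-bonded to N5, which has two hydrogens and a formal positive charge. The two formal charges cancel, and the molecule is neutral overall. In the step the amide carbon C2 passes from C4 to C9: C2-C4 breaks and the new bond C9-C2 forms. C9-N5 drops to a single bond, and C9-C4 rises to a double bond. At the saddle point C2, C4 and C9 make a three-membered ring, with N5 outside it. In the product `CO/[C:4](N)=[C:9](\[NH2:5])[C:2](N)=O`, which carries no formal charges, C4 bears the methoxy and amino groups at one end of the new double bond, and C9 bears the amide group and the amino group of N5 at the other.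

The geometries come from B3LYP-D3(BJ)/def2-SVP; the barriers, electronic energies in the gas phase, count from the minimum at the reactant end of the path.

The barrier of this step: 21.2 kcal/mol at B3LYP/def2-SVP; 21.5 kcal/mol at B3LYP-D3(BJ)/def2-SVP; the move, +0.3 kcal/mol.

Among the 137 steps of its class computed alike the median move is +0.2 kcal/mol; between -0.4 kcal/mol and +0.6 kcal/mol lie eight of ten: this step lies inside that span.

A small median move, +0.2 kcal/mol: the allowance is what to mind; for a next step computed alike expect the barrier at B3LYP-D3(BJ)/def2-SVP within 0.6 kcal/mol of its barrier at B3LYP/def2-SVP plus the class's median: it held in eight of ten or more of these steps.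

Left as it stands, this step's 21.2 kcal/mol at B3LYP/def2-SVP lies 0.3 kcal/mol from its barrier at B3LYP-D3(BJ)/def2-SVP; the sum with the median, 21.4 kcal/mol, is 0.1 kcal/mol off, within the allowance.

The 137 steps counted include this step.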